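Look at this step with me: `C[C:6](=[CH2:5])[O:4][CH2:7]/[CH:8]=[CH:3]/c1cccc([N+](=O)[O-])c1>>C[C:6]([CH2:5][C@@H:3](c1cccc([N+](=O)[O-])c1)[CH:8]=[CH2:7])=[O:4]`. The forecaster thought at once of a cyclic passage through six atoms, C6, C5, C3, C8, C7 and O4, with every bond change in a single concerted event. The step drawn here, read from left to right, is a Claisen-type [3,3]-sigmatropic rearrangement of an allyl vinyl or allyl aryl ether, sulfide or amine.

Now read the drawing. O4 links C6 to C7. C6 carries a methyl group and is double-bonded to C5, and C3 carries a phenyl ring bearing a nitro group and is double-bonded to C8. O4-C7 breaks and C5-C3 forms. C6-O4 and C7-C8 each rise to a double bond; C5-C6 and C8-C3 each drop to a single bond. The path we are following runs through the boat form of that ring.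

What would you make of that from the structures alone? The forecaster reasoned that eclipsing in the boat would push the barrier up compared with the chair. The forecaster argued that the methyl group on C6 would bring the barrier down somewhat.

And the ring on C3? The forecaster reasoned that this aryl group would stabilise partial radical and partial anionic character at C3. That should favour a transition state with O4-C7 already well stretched and C5-C3 still long. The forecaster judged that lost conjugation at C3 would offset part of this gain. Weighing these effects, the forecaster arrived at one figure for the barrier and one length for each of the two bonds. The forecaster concluded that the geometry would lie roughly midway between reactant and product, and that the transition state would count as central.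

Now open the calculation, and start with the breaking bond. Along the path you meet O4-C7 at 1.42 Å at the reactant end of the path, and then O4-C7 at 2.00 Å at the transition state. The forecast of 1.95 Å for O4-C7 turned out 0.05 Å too short, which counts as a hit.

What about the forming bond? The structure at the saddle of the path has C5-C3 at 2.43 Å, and then comes C5-C3 at 1.55 Å at the product end of the path. The blind forecast of 2.35 Å for C5-C3 at the transition state turned out 0.08 Å too short, which counts as a hit.

Lengths are one measure, and bond orders are another. Bond orders are Wiberg bond orders in the IAO basis and charges are IAO charges, at B3LYP-D3(BJ)/def2-SVP. For the two bonds drawn as breaking and forming, you read an O4-C7 bond order of 0.37 at the transition state and a C5-C3 bond order of 0.28. O4-C7 stands at 62% of its change in bond order, and C5-C3 stands at 29% of its change in bond order. The two forming and breaking bonds have made 45% of their change in bond order on average. Alongside this stands a synchronicity of 0.63 at the transition state. The blind forecast that the transition state would be central holds: this is a central transition state.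

Can we say anything on the sequence of events? At the transition state, O4-C7 is further along than C5-C3, and along the path O4-C7 changes before C5-C3. The path runs in one stage.

What of the four bonds in between? The calculation assigns a C6-O4 bond order of 1.40 at the transition state and a C7-C8 bond order of 1.45. Beside them you have a C5-C6 bond order of 1.47 and a C8-C3 bond order of 1.45.

Where does the electron density go? Take the atoms of the breaking bond. The oxygen goes from -0.34 e on O4 at the reactant end of the path to -0.44 e on O4 at the transition state. Its old partner goes from -0.04 e on C7 at the reactant end of the path to -0.13 e on C7 at the transition state.

Time for the energies. The setting, unless another is named: electronic energy, ωB97M-V/def2-TZVP//B3LYP-D3(BJ)/def2-SVP, the gas phase, with a barrier measured from the reactant at its lowest located minimum. Where does the path end? The full step comes out with a -17.4 kcal/mol reaction energy at ωB97M-V/def2-TZVP//B3LYP-D3(BJ)/def2-SVP in the gas phase, in electronic energy, between the reactant and the product, each at its lowest located minimum.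

Does a surrounding medium shift the climb? Going from the gas phase to a conductor-like polarizable continuum model of acetonitrile at B3LYP-D3(BJ)/def2-SVP, in electronic energy, lowers the barrier, counted from the reactant at its lowest located minimum, by 2.0 kcal/mol. With the second continuum treatment, going from the gas phase to the SMD (solvation model based on density) continuum model of acetonitrile at B3LYP-D3(BJ)/def2-SVP, in electronic energy, lowers the barrier, counted from the reactant at its lowest located minimum, by 1.1 kcal/mol. Now the other solvent: going from the gas phase to the SMD (solvation model based on density) continuum model of toluene at B3LYP-D3(BJ)/def2-SVP, in electronic energy, moves the barrier, counted from the reactant at its lowest located minimum, by 0.2 kcal/mol: the two values count as about the same.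

So how high is the barrier itself? Level after level on the same structures (the saddle point and the minima on both sides, from B3LYP-D3(BJ)/def2-SVP), the barrier in electronic energy above the reactant at its lowest located minimum in the gas phase reads 30.0 kcal/mol at B3LYP-D3(BJ)/def2-SVP, 28.1 kcal/mol at B3LYP-D3(BJ)/6-31G(d), 33.9 kcal/mol at PBE0-D3(BJ)/def2-SVP, 37.6 kcal/mol at ωB97X-D/def2-SVP and 36.2 kcal/mol at ωB97M-V/def2-TZVP. The blind forecast of 32.0 kcal/mol for the barrier in electronic energy above the reactant at its lowest located minimum at ωB97M-V/def2-TZVP//B3LYP-D3(BJ)/def2-SVP in the gas phase turned out 4.2 kcal/mol too low.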